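`C[C:1]1=[C:6]([C:8](=O)[OH:3])C1`

The bonds in this reaction change in a ring of four atoms: C1, C6, O3 and C8. The reaction as drawn is `C[C:1]1=[C:6]([C:8](=O)[OH:3])C1>>C[C:1]12C[C:6]1([OH:3])[C:8]2=O`.

On the left stands a three-membered carbon ring with a double bond between C1 and C6. C1 bears the methyl group, C6 bears the carboxylic acid group, and the third ring atom is a methylene carbon. C8 is the carbon of the acid group, and O3 is its hydroxyl oxygen.

On the right, C1 and C6 share a single bond, and that bond is common to two three-membered rings. The methylene carbon closes one of them and C8 closes the other. C8 is now a ketone carbon, and the hydroxyl group is bonded to C6. The methyl group stays on C1, and the carbonyl oxygen stays on C8.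

Reading the two sides against each other gives the list of changes. C8-O3 breaks. C6-O3 forms. C8-C1 forms. C6-C1 drops to a single bond. So C8 exchanges O3 for C1 as a partner, while C6 and C1 each take on one new neighbour.

What is there to see along the path from one drawing to the other? The energy, and the state of the three bonds that form or break. For all that follows, the level is B3LYP-D3(BJ)/def2-SVP in the gas phase and the energies are given in electronic energy, unless something else is named; a barrier is counted from the minimum at the reactant end of the path. The bond orders are of Wiberg's kind, in the IAO basis.

Take a point on the climb and look at the three pairs of atoms: C8 and C1, C6 and O3, C8 and O3. 26% into the stretch of the path in which the bonds change, the electronic energy at B3LYP-D3(BJ)/def2-SVP in the gas phase stands at 79.0 kcal/mol above the minimum at the reactant end of the path; C8-C1 is 2.62 Å long (bond order 0.06), C6-O3 is 1.85 Å long (0.33), C8-O3 is 1.98 Å long (0.36).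

Where on the path does the transition state lie? The transition state comes at 31% of the stretch of the path in which the bonds change, and judged by how far the bond changes have come, the transition state is central.

How high is it? The calculation gives a barrier of 81.3 kcal/mol in electronic energy above the minimum at the reactant end of the path at B3LYP-D3(BJ)/def2-SVP in the gas phase. Right beside it stands a barrier of 83.9 kcal/mol in electronic energy above the minimum at the reactant end of the path at ωB97M-V/def2-TZVP//B3LYP-D3(BJ)/def2-SVP in the gas phase.

Do the bonds change together or one after the other? Along the path the bonds change in one stage. Within that stage, along the path C8-C1 lags behind C8-O3, and along the path C6-O3 changes before C8-C1.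

How do the three stand at the saddle point itself? At the transition state, C8-O3 is further along than C8-C1, and at the transition state, C8-C1 is less advanced than C6-O3.

Where along the stretch do C8-C1 and C8-O3 reach the midpoint of their change? C8-C1 reaches half of its change at 71% of the stretch of the path in which the bonds change. C8-O3 reaches half of its change at 18% of that stretch.

What remains to look at is the closing of the second three-membered ring, at the pair C8 and C1, with the hydroxyl oxygen now on C6. 75% into the stretch of the path in which the bonds change, the electronic energy at B3LYP-D3(BJ)/def2-SVP in the gas phase stands at 51.2 kcal/mol above the minimum at the reactant end of the path; C8-C1 is 1.94 Å long (bond order 0.64), C6-O3 is 1.37 Å long (1.00), C8-O3 is 2.50 Å long (0.06). At 75% of that stretch the path is not yet at its end: the energy there lies 39.2 kcal/mol above the minimum at the product end of the path. The step has a reaction energy in electronic energy between the minima at the two ends of the path at B3LYP-D3(BJ)/def2-SVP in the gas phase that comes to 12.0 kcal/mol.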